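How high is the barrier when this azide adds to this bromoalkyne, and which number should I quote?

Start with the drawings. In the azide `[N-:8]=[N+:7]=[N:6]c1ccc(C(F)(F)F)cc1`, N6 carries the aryl ring with its trifluoromethyl group, and N8 is the terminal nitrogen. In the alkyne `C[C:4]#[C:2]Br`, C4 carries the methyl group and C2 carries the bromine. Two bonds form, N6-C4 and N8-C2. The product `Cc1c(Br)nnn1-c1ccc(C(F)(F)F)cc1` is a five-membered ring of three nitrogens and two carbons.

From these structures, what would one estimate? The forecaster pictured both bonds forming in a single transition state. It reasoned that the azide would have to bend and the alkyne would have to distort from linearity. The forecaster judged that the polarity of the bromoalkyne should trim the climb. The methyl and bromine groups were expected to add some cost. The forecaster reasoned that turning the triple bond and the azide into an aromatic ring should release a great deal of energy. The aryl and bromo substituents were expected to change that by little.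

Now to the calculation. Unless something else is named, an energy here is an electronic energy at ωB97M-V/def2-TZVP on geometries from B3LYP-D3(BJ)/def2-SVP in the gas phase, and a barrier is counted from the separated molecules. For this step it arrives at a barrier in electronic energy above the separated molecules at ωB97M-V/def2-TZVP//B3LYP-D3(BJ)/def2-SVP in the gas phase that comes to 21.6 kcal/mol. The blind forecast of 25.0 kcal/mol for the barrier in electronic energy above the separated molecules at ωB97M-V/def2-TZVP//B3LYP-D3(BJ)/def2-SVP in the gas phase came out 3.4 kcal/mol too high. Across the whole step, the calculation reaches a reaction energy of -73.3 kcal/mol in electronic energy between the separate, relaxed molecules of the two sides at ωB97M-V/def2-TZVP//B3LYP-D3(BJ)/def2-SVP in the gas phase. The blind forecast of -60.0 kcal/mol for the reaction energy in electronic energy between the separate, relaxed molecules of the two sides at ωB97M-V/def2-TZVP//B3LYP-D3(BJ)/def2-SVP in the gas phase came out 13.3 kcal/mol too high.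

That same saddle point can be quoted in other kinds of energy. Zero-point energy is the vibrational energy that a molecule keeps even at absolute zero. Including it brings a barrier in electronic energy with zero-point energy above the separated molecules at ωB97M-V/def2-TZVP//B3LYP-D3(BJ)/def2-SVP in the gas phase that comes to 22.2 kcal/mol. Enthalpy comes next, with a barrier in enthalpy above the separated molecules at ωB97M-V/def2-TZVP//B3LYP-D3(BJ)/def2-SVP in the gas phase that comes to 21.8 kcal/mol. The step in free energy shows a barrier in free energy (harmonic, 1 atm) above the separated molecules at ωB97M-V/def2-TZVP//B3LYP-D3(BJ)/def2-SVP in the gas phase that comes to 33.5 kcal/mol. A separate treatment of the low modes yields a barrier in free energy (low modes after Grimme, 1 atm) above the separated molecules at ωB97M-V/def2-TZVP//B3LYP-D3(BJ)/def2-SVP in the gas phase that comes to 34.8 kcal/mol. The change of standard state then gives a barrier in free energy (low modes after Grimme, 1 M) above the separated molecules at ωB97M-V/def2-TZVP//B3LYP-D3(BJ)/def2-SVP in the gas phase that comes to 32.9 kcal/mol.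

Every count so far has started from the separated molecules. The two partners can also form a complex, and the count can start there. From that starting point, the step shows a barrier in electronic energy above the complex of the two partners at ωB97M-V/def2-TZVP//B3LYP-D3(BJ)/def2-SVP in the gas phase that comes to 26.9 kcal/mol. In the kind of energy we ended on, the calculation has a barrier in free energy (low modes after Grimme, 1 M) above the complex of the two partners at ωB97M-V/def2-TZVP//B3LYP-D3(BJ)/def2-SVP in the gas phase that comes to 27.7 kcal/mol.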